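Start with the groups on the reacting atoms, as you can read them off the drawing: `CC[S+:3]([CH2:2][CH3:9])[CH-:6]c1ccc(Br)cc1>>[CH2:9]=[CH2:2].CC[S:3][CH2:6]c1ccc(Br)cc1`. The step drawn here, read from left to right, is an alpha',beta elimination of a free sulfonium ylide over five centres, the ylide carbon taking the beta hydrogen, giving an alkene and a sulfide. What do you have on the left? You have one molecule, a sulfonium ylide. S3 carries the formal positive charge and three carbon groups: an unlabelled ethyl group, another ethyl group joined through C2, and C6. C6 carries the formal negative charge, and it bears one hydrogen and a phenyl ring with bromine at its para position. Now look along the labelled ethyl group. C2 is the methylene carbon on S3, and C9 is the methyl carbon beside it, with H9 among its hydrogens. Which bonds change? H9-C9 breaks, and H9-C6 forms. C2-S3 breaks, and C9-C2 rises to a double bond. And what is new on the right? You now have two molecules. One is ethene, in which C2 and C9 each bear two hydrogens. The other is a neutral sulfide: S3 is bonded to the ethyl group and C6, and C6 bears two hydrogens, the former H9 among them, beside the ring.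

In this class one molecule passes through the saddle point; level, geometries and harmonic frequencies: B3LYP-D3(BJ)/def2-SVP; an ideal gas, 298.15 K, 1 atm; barriers count from the reactant at its lowest located minimum. A Gibbs free energy of activation adds to the electronic barrier the changes in zero-point energy, thermal enthalpy and, times minus the temperature, entropy. This step's barrier is 13.8 kcal/mol in electronic energy and 12.2 kcal/mol in free energy: a correction of -1.6 kcal/mol. The class is counted over 62 steps: their median correction is -1.9 kcal/mol, and four in five of them fall between -2.4 kcal/mol and -1.3 kcal/mol; the step told here lies inside that range. The rule to carry over: electronic barrier less 1.9 kcal/mol gives the barrier in free energy, within 0.6 kcal/mol for at least four in five counted steps. Here: 13.8 kcal/mol less 1.9 kcal/mol leaves 11.9 kcal/mol, against 12.2 kcal/mol computed: 0.3 kcal/mol apart, inside the margin. On the same geometries the more reliable ωB97M-V/def2-TZVP gives this step an electronic barrier of 23.5 kcal/mol.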